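What happens to the bicyclic ether in `FC(F)(F)[C:1]1=[CH:8][C@H:2]2O[C@@H:4]1[CH:5]=[CH:3]2>>FC(F)(F)[C:1]#[CH:8].o1[cH:2][cH:3][cH:5][cH:4]1`: which bonds go, and how high is the barrier?

Start with the bonds. No new bond has to form in this step. Two bonds have to break: C2-C8 and C4-C1.

Now look at what those two bonds hold together. In the reactant, C2 and C4 each carry the ring oxygen, and that oxygen links them. Two carbon bridges also run between these same two atoms. One bridge is C8 and C1, joined by a double bond, with the trifluoromethyl group on C1. The other bridge is C3 and C5, also joined by a double bond. Going round the carbons gives a six-membered ring, C2, C8, C1, C4, C5, C3, and the oxygen spanning it closes two five-membered rings.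

Let C2-C8 and C4-C1 break, and the molecule falls into two parts. One part holds C8 and C1 with the trifluoromethyl group. Each of these two carbons has lost a bond to carbon, and C1-C8 becomes a triple bond. That part is the alkyne `[CH:8]#[C:1]C(F)(F)F`, and C8 keeps its hydrogen.

The other part holds C2, C3, C5, C4 and the oxygen, a five-membered ring with both carbon-oxygen bonds intact. C2 and C4 have each lost a bond as well. C2-C3 rises to a double bond, C5-C4 rises to a double bond, and C3-C5 drops to a single bond. That ring is furan, `c1ccoc1`.

One molecule goes in, two come out, and all of this is a single step. What remains is the height of the saddle point between the reactant and these two products.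

No structure was relaxed in a solvent: each number there rests on single points at the gas-phase geometries and is set against the gas phase; energies are electronic, at B3LYP-D3(BJ)/def2-SVP, the barrier counted from the minimum at the reactant end of the path; 0.5 kcal/mol or less counts as about the same.

For this step the calculation finds a barrier of 35.4 kcal/mol in the gas phase.

In the conductor-like model acetonitrile raises the barrier by 0.4 kcal/mol and toluene raises it by 0.2 kcal/mol: both count as about the same as in the gas phase.

In SMD acetonitrile raises the barrier by 1.3 kcal/mol and toluene raises it by 1.2 kcal/mol.

The two continuum models part most for toluene: SMD gives a barrier 1.0 kcal/mol higher than the conductor-like model.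

Charges are IAO charges.

The labelled atoms are, as drawn, C1 and C8 of the bridge that ends as the alkyne and C2, C3, C5 and C4 of the ring that ends as furan: at them C2-C8 and C4-C1 break, C2-C3 and C5-C4 rise to double bonds, C3-C5 drops to a single bond and C1-C8 becomes a triple bond.

Signs aside, the labelled atoms bear about as much charge at the transition state as at the reactant end of the path.

Of every 100 steps computed alike whose labelled atoms bear about as much charge, signs aside, at the transition state, acetonitrile in the conductor-like model lowers the barrier in 51, leaves it about the same in 33 and raises it in 16: this step is one of the 33 with about the same barrier; in SMD acetonitrile raises this step's barrier.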